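Student: When this nitrile oxide adds to methyl vinyl sulfide, where on the path does the transition state lie, and do the two new bonds close in one motion?

Tutor: Let us begin with what the drawings show. One partner is `Clc1ccccc1[C:5]#[N+:4][O-:7]`. Its reacting carbon C5 carries the ring that bears the chlorine next to the point of attachment, and it is drawn with a triple bond to N4. N4 has a formal positive charge, and the oxygen O7 at the end of the chain has a formal negative charge. The other partner is `CS[CH:1]=[CH2:8]`. Its alkene carbon C1 carries the methylthio group, while C8 is a plain methylene end.

Now look at the product, `CS[C@H:1]1[O:7][N:4]=[C:5](c2ccccc2Cl)[CH2:8]1`. C5 is joined to C8, and O7 is joined to C1, so a ring of five atoms has closed. The sulfur group stands on the ring carbon next to the oxygen. Two bonds are made: C5-C8 forms and O7-C1 forms. The triple bond C5-N4 drops to a double bond, and the alkene bond C8-C1 drops to a single bond. At the transition state the reacting atoms form a ring of five atoms as well.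

That leaves the questions the drawings cannot settle. How high is the climb? Where on the path is its top? Do the two new bonds change in one motion or one after the other?

To follow the path we need two conventions. On the energies: what follows is electronic energy at B3LYP-D3(BJ)/def2-SVP in the gas phase wherever nothing else is named, with each barrier counted from the complex of the two partners. On the bonds: the charges are IAO charges and the bond orders are of Wiberg's kind, in the IAO basis.

Start at the reactant end and look at the two gaps that have to close, carbon to carbon and oxygen to carbon. 2% into the stretch of the path in which the bonds change, the electronic energy at B3LYP-D3(BJ)/def2-SVP in the gas phase stands at 10.4 kcal/mol above the complex of the two partners; C5-C8 is 2.55 Å long (bond order 0.06), O7-C1 is 2.73 Å long (0.04).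

Next comes the top of the path. The calculation finds a 15.7 kcal/mol barrier in electronic energy above the complex of the two partners at B3LYP-D3(BJ)/def2-SVP in the gas phase. A single-point energy on the same geometries yields an 18.7 kcal/mol barrier in electronic energy above the complex of the two partners at ωB97M-V/def2-TZVP//B3LYP-D3(BJ)/def2-SVP in the gas phase. As for the place of that top, the transition state lies at 29% of the stretch of the path in which the bonds change. By another measure, judged by how far the bond changes have come, the transition state is early.

Now walk on past the top, toward the product side, and keep your eye on the same two contacts. Ask at this point how long each one is and what bond order it has. 74% into the stretch of the path in which the bonds change, the electronic energy at B3LYP-D3(BJ)/def2-SVP in the gas phase stands at 8.2 kcal/mol below the complex of the two partners; C5-C8 is 1.60 Å long (bond order 0.91), O7-C1 is 1.99 Å long (0.58).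

Compare the two contacts at each of these points for yourself; the lengths and bond orders stand side by side for that purpose. You asked whether the ring closes in separate acts. On that, the path has a single stage.

Your last question was about the sequence of the two new bonds within that passage. One way to put it is to ask where each bond has come to the middle of its own change. For the carbon-carbon contact, C5-C8 reaches half of its change at 39% of the stretch of the path in which the bonds change. For the oxygen-carbon contact, O7-C1 reaches half of its change at 62% of that stretch. As a plain verdict on the sequence, along the path O7-C1 lags behind C5-C8.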